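Question: for the methyl transfer `CC[S-:7].C[S+:9](C)[CH3:4]>>CC[S:7][CH3:4].C[S:9]C`, describe how the two changing bonds and the energy develop along the path, and state the barrier.

Start with the structures as drawn. The reactant `CC[S-:7]` carries its negative formal charge on S7, a sulfur atom bonded to one carbon only, the methylene carbon of an ethyl group. The reactant `C[S+:9](C)[CH3:4]` carries its positive formal charge on S9, which bears three methyl groups; one of them is C4. In the products, C4 sits on S7 in `CC[S:7][CH3:4]`, and S9 keeps two methyl groups in `C[S:9]C`; both products are drawn without formal charge. Two bonds change in this step. S7-C4 forms. C4-S9 breaks. C4 has three hydrogen atoms and no other carbon neighbour.

Three things are open. Where do the atoms stand, and what is the energy, near the two ends of the stretch in which the bonds change? Where on that stretch does the transition state lie? How high is the barrier?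

Two conventions are needed for the answer. On energies: unless something else is named, an energy here is an electronic energy at B3LYP-D3(BJ)/ma-def2-SVP (with p functions on hydrogen) in a conductor-like polarizable continuum model of acetonitrile, and a barrier is counted from the complex of the two partners; the geometries were optimised in that medium too. On bonding: bond orders are Wiberg bond orders in the IAO basis.

Look at the reactant end, with attention on the distance from S7 to C4 and on the bond that C4 still has to S9. In the calculation, at 2% of the stretch of the path in which the bonds change the electronic energy at B3LYP-D3(BJ)/ma-def2-SVP (with p functions on hydrogen) in a conductor-like polarizable continuum model of acetonitrile is 7.6 kcal/mol above the complex of the two partners, with S7-C4 at 2.95 Å (bond order 0.06), C4-S9 at 1.85 Å (0.93).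

What shape does the path take from here? The path has a single stage. The position of the saddle point is the next thing to settle, and the transition state lies at 40% of the stretch of the path in which the bonds change. The same position can be asked of the bonds themselves: judged by how far the bond changes have come, the transition state is central.

How far along the stretch does each bond reach the middle of its own change? For the new bond, S7-C4 reaches half of its change at 49% of the stretch of the path in which the bonds change. For the bond to the departing sulfur, C4-S9 reaches half of its change at 44% of that stretch.

Now the height of the saddle point. The computed path has a barrier of 15.7 kcal/mol in electronic energy above the complex of the two partners at B3LYP-D3(BJ)/ma-def2-SVP (with p functions on hydrogen) in a conductor-like polarizable continuum model of acetonitrile. A second energy evaluation on the same geometries yields a barrier of 21.3 kcal/mol in electronic energy above the complex of the two partners at ωB97M-V/def2-TZVP//B3LYP-D3(BJ)/ma-def2-SVP (with p functions on hydrogen) in a conductor-like polarizable continuum model of acetonitrile.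

Finally look at the product end, again at C4 and its two sulfur neighbours, where the methyl group is to be found on S7 and the dimethyl sulfide is moving off. There, at 95% of the stretch of the path in which the bonds change the electronic energy at B3LYP-D3(BJ)/ma-def2-SVP (with p functions on hydrogen) in a conductor-like polarizable continuum model of acetonitrile is 10.6 kcal/mol below the complex of the two partners, with S7-C4 at 2.01 Å (bond order 0.94), C4-S9 at 2.77 Å (0.05).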